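`[c:3]12c(nn(c2NC(C[C@@H:6]1[C:2]([N:7]([c:5]1scc[n:8]1)[CH3:1])=[O:4])=O)-c1ncnc2c1[nH]cn2)C`

Start with what stays put. A five-membered pyrazole ring, carrying a methyl group on carbon and a purine on nitrogen, shares an edge at C3 with a six-membered lactam ring, and that fused frame keeps its stereocentre C6 on both sides of the step. Look at the drawing: `[c:3]12c(nn(c2NC(C[C@@H:6]1[C:2]([N:7]([c:5]1scc[n:8]1)[CH3:1])=[O:4])=O)-c1ncnc2c1[nH]cn2)C`. No bond forms or breaks: this is a rotation about the bond from carbon to nitrogen of an N-aryl amide. Find the amide hanging from C6. Its carbonyl carbon C2 bears O4, and its nitrogen N7 carries two groups: the methyl carbon C1 and a thiazole ring, joined through C5, the ring carbon between sulfur and the ring nitrogen N8. Both energies and geometries rest on a neural network potential named OrbMol v2. You now have an axis, C2-N7, with O4 and C6 on one end and C1 and C5 on the other. Beside it, C6 holds a hydrogen, the methylene group of the lactam and the pyrazole carbon C3, three different neighbours facing the groups on N7.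

Now take the questions the drawing leaves open. Which group on N7 faces O4 at each end? C5 and C1 trade places: C5 is on the side of O4 at the outset, C1 at the finish. How do the two get past each other? At the top both groups on N7 lean toward O4, one on each face of the carbonyl plane. Want the angles? The dihedral angle O4-C2-N7-C1 reads 67° at the top, against about 175° at the outset and about 5° at the finish. At the top the torsion angle O4-C2-N7-C5 comes to -76°; it is about -5° at the outset and about -165° at the finish. What happens to the axis itself as its ends part? At the top C2-N7 comes to 1.44 Å; it is 1.37 Å at the outset and 1.38 Å at the finish. Does N7 keep its three bonds in one plane? The total of the bond angles around N7 moves from 360° through about 350° at the top to 359°. And the bond on the other side of C2? C2-C6 goes from 1.53 Å at the outset to 1.52 Å at the top and to 1.54 Å at the finish. Does the axis turn alone? A turn about C6-C2 comes with the motion: at the top the dihedral angle C3-C6-C2-O4 comes to 124°; it is about 70° at the outset and about -160° at the finish. N7-C5 turns as well on the way. The tilt about N7-C5, counted from flat, reads about 10° at the top, against about 5° at the outset and about 65° at the finish.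

The potential approximates ωB97M-V in def2-TZVPD. What does the trip cost you? Barriers start from the starting form, in gas-phase electronic energy. The path passes over a saddle point 10.4 kcal/mol above the start. The path was followed from a single starting conformer. Counted from the start, the final form is 1.0 kcal/mol higher, and this step has a barrier of 9.4 kcal/mol for the way back. Only one of the two paths over the top was computed.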